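Look at `[CH2:9]=[S+:8][O-:2].CCC(=O)/[CH:5]=[CH:7]\C>>CCC(=O)[C@@H:5]1[CH2:9][S:8][O:2][C@@H:7]1C` and ask which bonds you have to make: C9-C5 and O2-C7. The step drawn here, read from left to right, is a 1,3-dipolar cycloaddition of a sulfine (a thiocarbonyl oxide) to an alkene. What goes in on the left? One partner is a chain of three atoms: C9, a methylene end with two hydrogens, is double-bonded to S8, and S8 carries O2. The drawing puts a formal positive charge on S8 and a formal negative charge on O2. The other partner is a ketone with a carbon-carbon double bond between C5 and C7. C5 carries one hydrogen and the propanoyl group, and C7 carries one hydrogen and a methyl group. What comes out on the right? You get one neutral molecule, with a ring of five atoms running C5, C9, S8, O2, C7 and back to C5. And which bonds are gone? In the drawing, no atom leaves its partner: C9-S8 drops to a single bond, and C5-C7 drops to a single bond. The formal charges on S8 and O2 are gone as well. What is new at C5 and C7? Both are stereocentres in the product, each drawn with a defined configuration. One set of geometries, optimised at B3LYP-D3(BJ)/def2-SVP, serves both levels; the comparison is of electronic energies in the gas phase; a reaction energy is the difference between the separate, relaxed molecules of the two sides. For this step the calculation gives a reaction energy of -44.8 kcal/mol at B3LYP-D3(BJ)/def2-SVP and of -27.6 kcal/mol at B3LYP-D3(BJ)/def2-TZVP: a shift of +17.2 kcal/mol. For this class (512 counted steps), the same change of level shifts the reaction energy by +18.3 kcal/mol in the median, by +17.3 kcal/mol to +19.8 kcal/mol in eight of ten; this step is among those counted and lies under that span. For a further step of this class, add 18.3 kcal/mol to the value at B3LYP-D3(BJ)/def2-SVP, and the result estimates that step's reaction energy at B3LYP-D3(BJ)/def2-TZVP, give or take 1.5 kcal/mol, that span's farthest reach from its median; the margin tells how well the one level can stand in for the other in this class, not how accurate either is. Worked on this step, -44.8 kcal/mol plus 18.3 kcal/mol makes -26.5 kcal/mol, where B3LYP-D3(BJ)/def2-TZVP gives -27.6 kcal/mol; the two values lie 1.1 kcal/mol apart, inside the margin; since the margin is the span's longer side, a step beyond the end nearer the median can still lie inside it.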